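How high is the barrier of the step `c1ccc([CH:9]=[N+:2]=[N-:6])cc1.COC(=O)OC[C:5]#[CH:8]>>COC(=O)OC[C:5]1=[CH:8][C@@H:9](c2ccccc2)[N:2]=[N:6]1` at three levels of theory on one set of optimised structures?

At the saddle point the reacting atoms C9, N2, N6, C5 and C8 form a ring of five atoms. The step drawn here, read from left to right, is a 1,3-dipolar cycloaddition of a diazo compound to an alkyne. In the first partner, C9 carries the phenyl ring and one hydrogen and is joined to N2, the central nitrogen with the positive formal charge; N6 is the terminal nitrogen with the negative one. In the second partner, C8 carries a hydrogen, and C5 carries the methylene group that links the triple bond through oxygen to the methyl carbonate group.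

Reading the two sides against each other, two bonds form: C9-C8 and N6-C5. The phenyl-bearing carbon thus joins the hydrogen-bearing end of the alkyne, and the terminal nitrogen joins the substituted end. C9-N2 drops to a single bond, and C8-C5 drops from a triple to a double bond.

The saddle point and the minima on both sides were optimised at B3LYP-D3(BJ)/def2-SVP, in the gas phase. How high is the barrier at the geometry's own level, and what is the energy of the whole step? What do the other levels give when the structures stay as they are, and how large is each shift? Unless something else is named, barriers are counted from the separated molecules and given in electronic energy, in the gas phase, at B3LYP-D3(BJ)/def2-SVP.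

The geometry's own level gives a barrier of 10.2 kcal/mol at B3LYP-D3(BJ)/def2-SVP in the gas phase, in electronic energy, above the separated molecules. For the whole step it gives a reaction energy of -52.6 kcal/mol at B3LYP-D3(BJ)/def2-SVP in the gas phase, in electronic energy, between the separate, relaxed molecules of the two sides.

Now the single points on those structures. The first brings a barrier of 14.7 kcal/mol at B3LYP/6-31G(d)//B3LYP-D3(BJ)/def2-SVP in the gas phase, in electronic energy, above the separated molecules. For the whole step, the same single point brings a reaction energy of -48.6 kcal/mol at B3LYP/6-31G(d)//B3LYP-D3(BJ)/def2-SVP in the gas phase, in electronic energy, between the separate, relaxed molecules of the two sides. Going from B3LYP-D3(BJ)/def2-SVP to B3LYP/6-31G(d)//B3LYP-D3(BJ)/def2-SVP, in electronic energy in the gas phase, raises the barrier, counted from the separated molecules, by 4.5 kcal/mol.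

The second single point uses another functional on the same structures. It brings a barrier of 13.3 kcal/mol at ωB97X-D/def2-SVP//B3LYP-D3(BJ)/def2-SVP in the gas phase, in electronic energy, above the separated molecules. Its figure for the whole step is a reaction energy of -59.0 kcal/mol at ωB97X-D/def2-SVP//B3LYP-D3(BJ)/def2-SVP in the gas phase, in electronic energy, between the separate, relaxed molecules of the two sides. Going from B3LYP-D3(BJ)/def2-SVP to ωB97X-D/def2-SVP//B3LYP-D3(BJ)/def2-SVP, in electronic energy in the gas phase, raises the barrier, counted from the separated molecules, by 3.1 kcal/mol.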